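`C[c:10]1[n:2][n:5][cH:4][n:8][n:9]1.CC(=O)N[CH:3]=[CH2:6]>>CC(=O)N[C@@H:3]1[C@:10]2(C)[N:2]=[N:5][C@@H:4]([N:8]=[N:9]2)[CH2:6]1`

`C[c:10]1[n:2][n:5][cH:4][n:8][n:9]1.[CH2:3]=[CH2:6]>>C[C@@:10]12[N:2]=[N:5][C@@H:4]([N:8]=[N:9]1)[CH2:6][CH2:3]2`

Read from left to right, both reactions drawn here are of one class: each is a Diels-Alder reaction of an azine with an alkene or allene.

Same azine in both: a tetrazine, a six-membered ring of four nitrogens and two carbons. Going round it: C10, N2, N5, C4, N8, N9. C10 carries a methyl group and C4 a hydrogen. The other molecule is an alkene each time, with its double bond between C3 and C6. In the acetamido member that alkene is a vinyl amide; in the hydrogen member it is plain ethylene.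

Bond changes, identical for both members: two bonds form, C10-C3 and C4-C6. C3-C6 drops to a single bond. N2-N5 and N9-N8 rise to double bonds, while C10-N2, C10-N9, N5-C4 and N8-C4 drop to single bonds. Nothing is drawn as breaking.

The one group that changes is on C3: acetamido in one member, hydrogen in the other. The amide nitrogen is bonded straight to C3, so the group stands directly on a carbon that takes on a new bond. C6 carries two hydrogens in both members.

Both products are bicycles. C10 and C4 are the bridgeheads, linked by three bridges of two atoms each: N2-N5, N9-N8 and C3-C6.

The energies at both levels rest on the geometries optimised at B3LYP-D3(BJ)/def2-SVP; the barriers are given in electronic energy, in the gas phase; gaps of 1.0 kcal/mol or less are left uncalled; a barrier means, for both members, the height above the separated molecules.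

At M06-2X/def2-TZVP, the acetamido member has a barrier of 13.7 kcal/mol and the hydrogen member one of 11.2 kcal/mol, a gap of 2.5 kcal/mol with the hydrogen member as the lower.

The acetamido member's barrier stands at 14.2 kcal/mol and the hydrogen member's at 12.3 kcal/mol at ωB97M-V/def2-TZVP; between the two lies a gap of 1.9 kcal/mol, the hydrogen member being the lower.

The acetamido member's barrier moves by +0.5 kcal/mol from M06-2X/def2-TZVP to ωB97M-V/def2-TZVP, the hydrogen member's by +1.1 kcal/mol; with its sign, as the hydrogen member's barrier less the acetamido member's, the gap reads -2.5 kcal/mol and then -1.9 kcal/mol: a move of 0.6 kcal/mol.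

For the 319 pairs counted in this class, which 277 reactions make up, a gap moves by 0.2 kcal/mol in the median where a barrier moves by 0.4 kcal/mol (sizes alone), and by 0.5 kcal/mol or less in eight pairs of ten; where the gap is called at M06-2X/def2-TZVP, in 208 pairs, the order holds at ωB97M-V/def2-TZVP in 192, turns in none and is too close to call in 16; the class's count takes in this pair too.

For a further pair of this class, the gap at ωB97M-V/def2-TZVP is usually found within 0.5 kcal/mol of the gap at M06-2X/def2-TZVP; a single barrier is another matter: its median move, 0.4 kcal/mol, is at least twice the gap's, 0.2 kcal/mol; these numbers are on the change of level alone, not on how true either level is.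

Worked on this pair: a move of 0.6 kcal/mol, beyond the allowance of 0.5 kcal/mol; the hydrogen member has the lower barrier at M06-2X/def2-TZVP and at ωB97M-V/def2-TZVP alike: the order holds.

How often such an estimate holds was counted on some computed cases of the class; for further cases it may hold less often.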